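`C[C:5]1=[C:9](c2cccc(Cl)c2)[CH2:8][N:7]=[N:1][CH2:3]1`

As drawn, a methyl group sits on C5, a chlorophenyl group sits on C9, and the methylene carbons C3 and C8 each carry a nitrogen: `C[C:5]1=[C:9](c2cccc(Cl)c2)[CH2:8][N:7]=[N:1][CH2:3]1>>C[C:5]([C:9](c1cccc(Cl)c1)=[CH2:8])=[CH2:3].[N:7]#[N:1]`.

The step drawn here, read from left to right, is a retro-Diels-Alder loss of dinitrogen from a 3,6-dihydropyridazine to a diene.

Walking the ring of the reactant: C5, C9, C8, N7, N1, C3 and back to C5, so six atoms, four carbons and two adjacent nitrogens. The ring holds two double bonds, N1-N7 between the nitrogens and C9-C5 between the two substituted carbons, on the opposite side. C3 and C8 are the links between those two units, and each bears two hydrogens and no substituent. The chlorine on the phenyl ring stands meta to the ring carbon bonded to C9. The methyl group and the chlorophenyl group stay where they are, and none of their bonds is among the bonds that change.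

Now the changes. C8-N7 breaks and C3-N1 breaks, so two bonds break, both of them carbon-nitrogen bonds of the ring. No new connection between atoms appears anywhere, and every other change is one of bond order between atoms that were already bonded. N1-N7 rises to a triple bond. C8-C9 rises to a double bond, C5-C3 rises to a double bond, and C9-C5 drops to a single bond.

Two molecules come out of one. N1 and N7 are now bonded to each other alone, as dinitrogen. The other product is open-chain, and what is new in it is the pair of terminal methylene ends, C3 on C5 and C8 on C9.

B3LYP-D3(BJ)/def2-SVP, gas phase, for energies, geometries and harmonic frequencies alike; in this class one molecule passes through the saddle point, and both barriers count from the reactant at its lowest located minimum.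

Added here is the change in zero-point energy, the energy that a molecule's vibrations keep even at absolute zero.

In electronic energy 11.7 kcal/mol, with zero-point energy 9.8 kcal/mol: this reaction's correction comes to -1.9 kcal/mol.

Four in five of 337 counted reactions of the class show a correction from -2.0 kcal/mol to -1.6 kcal/mol, median -1.8 kcal/mol.

A margin of 0.2 kcal/mol around the electronic barrier less 1.8 kcal/mol took in at least four in five of these reactions: keep it for a further reaction.

Here: 9.9 kcal/mol with the median correction, 9.8 kcal/mol by the calculation: 0.1 kcal/mol apart, inside the margin.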